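Which bonds change in the step `C[C@H:8]([CH:7]=[CH2:6])[O:3][C:4]#[N:9]>>C/[CH:8]=[CH:7]/[CH2:6][N:9]=[C:4]=[O:3]`, and how high is its barrier?

The reactant `[CH2:6]=[CH:7][C@@H:8](C)[O:3][C:4]#[N:9]` is built around C8, a stereocentre as drawn. It carries a methyl group, a hydrogen and the oxygen O3, and it is joined to a vinyl group made of C7 and C6, with C6 as the methylene end. O3 is bonded to C4, and C4 has a triple bond to N9, so a cyano group sits on the oxygen and the molecule is an allylic cyanate. The product `C/[CH:8]=[CH:7]/[CH2:6][N:9]=[C:4]=[O:3]` has the same atoms in a different order, so the two structures are isomers, and neither carries a formal charge. In the product, the methyl group stands on C8, which is now an alkene carbon and no longer a stereocentre. The double bond between C8 and C7 is drawn trans. C6 is a methylene group bonded to N9, and C4 has double bonds to both N9 and O3, so the product is an isocyanate.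

Reading across the two drawings gives the bond changes. N9-C6 forms and O3-C8 breaks, and these are the only bonds made or lost. The allyl unit is therefore attached through C6 in the product and through C8 in the reactant, and the cyanate unit is attached through nitrogen in place of oxygen. C8-C7 rises to a double bond, and C7-C6 drops to a single bond. C4-O3 rises to a double bond, and N9-C4 drops from a triple to a double bond. All six bond changes belong to the same step. At the transition state, the reacting atoms N9, C4, O3, C8, C7 and C6 form a ring of six atoms.

The drawings end there, and the height of the barrier comes from the calculation.

Energies are electronic, at B3LYP-D3(BJ)/def2-SVP; the barrier is counted from the minimum at the reactant end of the path; each number in a solvent rests on single points at the gas-phase geometries and is set against the gas phase; 0.5 kcal/mol or less counts as about the same. The calculation gives this step a barrier of 13.1 kcal/mol in the gas phase. In acetonitrile the conductor-like model lowers the barrier by 1.8 kcal/mol and SMD lowers it by 2.5 kcal/mol. In toluene the conductor-like model lowers the barrier by 0.9 kcal/mol and SMD lowers it by 1.5 kcal/mol. Of the two solvents in the conductor-like model, acetonitrile gives the lower barrier, by 0.9 kcal/mol. By charge is meant the IAO charge. The labelled atoms are the cyanate atoms O3, C4 and N9 and the allyl carbons C6, C7 and C8; at them N9-C6 forms, O3-C8 breaks, C4-O3 and C8-C7 rise to double bonds, N9-C4 drops to a double bond and C7-C6 drops to a single bond. Signs aside, the labelled atoms bear about as much charge at the transition state as at the reactant end of the path. Of every 100 steps computed alike whose labelled atoms bear about as much charge, signs aside, at the transition state, acetonitrile in the conductor-like model lowers the barrier in 48, leaves it about the same in 35 and raises it in 17: this step is one of the 48 with the lower barrier; in SMD acetonitrile lowers this step's barrier.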